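Notes to self on the hydrogen shift in `C=C/C=C\[C@H](C)C(F)(F)F`, going to `C/C=C\C=C(/C)C(F)(F)F`. What the forecaster could see: the two drawn structures, the list of bonds that change, and the method and medium to be used. What it could not see: any energy, any length, any bond order from the calculation.

Reading the structures myself. With labels the reaction is `C[C@H:6](C(F)(F)F)/[CH:2]=[CH:3]\[CH:7]=[CH2:5]>>C/[C:6](C(F)(F)F)=[CH:2]\[CH:3]=[CH:7]/[CH3:5]`. H6 starts on C6, the carbon that also carries a methyl group and the trifluoromethyl group. The chain then runs C6, C2, C3, C7, C5, and C5 is the terminal methylene end. H6-C6 breaks and H6-C5 forms. C6-C2 rises to a double bond and C2-C3 drops to a single bond. C3-C7 rises to a double bond and C7-C5 drops to a single bond. No other atoms are involved.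

Now the forecast. The forecaster pictured a hydrogen passed from one end of the chain to the other in a single event, with no intermediate expected. It reasoned that the hydrogen leaving C6 is tertiary, so the methyl group should ease the loosening of its bond. The forecaster thought the trifluoromethyl group would matter little for a transfer of a largely neutral hydrogen. It reasoned that the product would lie moderately below the reactant, since a more substituted pair of alkenes would replace a terminal vinyl group. The forecaster argued that these two points should bring the barrier somewhat below that of the unsubstituted parent diene. It also expected that reaching a folded shape from an extended ground state would add some free energy back. For the geometry, the forecaster reasoned that a mildly exergonic step should shift the saddle point a little toward the reactant. H6-C6 was therefore expected to be stretched less than H6-C5 would still be long. The look of the transition state was guessed to be central.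

On to the calculation, geometry before energy. The optimised saddle point has a single imaginary frequency of 1598i cm-1. In that mode H6-C6 makes up 52% of the stretching of the two forming and breaking bonds in the imaginary mode, and H6-C5 makes up 48% of the stretching of the two forming and breaking bonds in the imaginary mode. The bond being made comes out with H6-C5 measuring 1.41 Å at the transition state. The forecast of 1.48 Å for H6-C5 was 0.07 Å too long, which counts as a hit. The bond being given up shows H6-C6 measuring 1.44 Å. For this second distance, the forecast of 1.38 Å for H6-C6 was 0.06 Å too short, which counts as a hit.

Next question: how far have the bonds come at that point? A convention is needed here: by bond order is meant the Wiberg bond order in the IAO basis, by charge the IAO charge, at B3LYP-D3(BJ)/def2-SVP. The two bonds to hydrogen carry a bond order of 0.44 for H6-C6 at the transition state and a bond order of 0.47 for H6-C5. Along the carbon chain the computed structure has a bond order of 1.31 for C6-C2, a bond order of 1.49 for C2-C3 and a bond order of 1.43 for C3-C7. The remaining chain bond has a bond order of 1.40 for C7-C5. As progress, H6-C6 has made 52% of its change in bond order, while H6-C5 has made 49% of its change in bond order. The whole set of changes gives a synchronicity of 0.97 at the transition state, and along the path the bonds change in one stage. On where the saddle point lies, the blind forecast that the transition state would be central holds: this is a central transition state.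

The migrating hydrogen itself: H6 has a charge of 0.15 e on H6 at the reactant end of the path and a charge of 0.15 e on H6 at the transition state.

Finally the energies. Convention for these notes: what follows is free energy (harmonic, 1 atm) at ωB97M-V/def2-TZVP on geometries from B3LYP-D3(BJ)/def2-SVP in the gas phase wherever nothing else is named, with each barrier counted from the reactant at its lowest located minimum. Between the two sides the calculation finds a reaction energy of -2.4 kcal/mol in free energy (harmonic, 1 atm) between the separate, relaxed molecules of the two sides at ωB97M-V/def2-TZVP//B3LYP-D3(BJ)/def2-SVP in the gas phase. The climb to the saddle point is a barrier in free energy (harmonic, 1 atm) above the reactant at its lowest located minimum at ωB97M-V/def2-TZVP//B3LYP-D3(BJ)/def2-SVP in the gas phase that comes to 38.8 kcal/mol. The blind forecast of 34.0 kcal/mol for the barrier in free energy (harmonic, 1 atm) above the reactant at its lowest located minimum at ωB97M-V/def2-TZVP//B3LYP-D3(BJ)/def2-SVP in the gas phase was 4.8 kcal/mol too low.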